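In the step `[CH:6]#[N+:1][CH2-:2].C[C:4]1=[CH:3]C1>>C[C@@:4]12C[C@@H:3]1[CH2:2][N:1]=[CH:6]2`, C4 carries a methyl group and the ring methylene, C3 carries one hydrogen and the same ring methylene, and a double bond joins these two carbons. C2 is a methylene end with a formal negative charge, bonded to N1, which has a formal positive charge; C6 is a carbon with one hydrogen, joined to N1 by a triple bond. The partner `C#[N+][CH2-]` is a nitrile ylide, a chain of three heavy atoms with a carbon at each end. The partner `CC1=CC1` is a cyclopropene: a three-membered ring with one double bond and a methyl group on one alkene carbon.

The ends of the chain are C6 and C2, and the alkene carbons are C4 and C3, so two pairings exist. The drawn product shows which one this step takes: C6 stands bonded to C4, the carbon with the methyl group, and C2 stands bonded to C3. Thus C6-C4 forms and C2-C3 forms in the same step, while C4-C3 drops to a single bond. In the product, N1 has a double bond to C6 and a single bond to C2, and neither atom bears a formal charge. C4 is now bonded to four carbons: the methyl carbon, the ring methylene, C3 and C6. C3 keeps its hydrogen and is bonded to three carbons. The product `C[C@]12C=NC[C@H]1C2` is a neutral bicycle, a five-membered ring with a carbon-nitrogen double bond, fused to a three-membered ring. How high is the barrier on the way to it?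

Each number in a solvent rests on single points at the gas-phase geometries, in electronic energy at B3LYP-D3(BJ)/def2-SVP, and is set against the gas phase; the barrier is counted from the complex of the two partners; up to 0.5 kcal/mol counts as about the same. The calculation finds a barrier of 7.0 kcal/mol in the gas phase. The conductor-like model raises the barrier by 0.9 kcal/mol in acetonitrile and raises it by 0.5 kcal/mol in toluene: the second counts as about the same as in the gas phase. SMD raises the barrier by 0.7 kcal/mol in acetonitrile and raises it by 0.4 kcal/mol in toluene: the second counts as about the same as in the gas phase. Which of the two continuum models is used, the conductor-like one or SMD, moves the barrier by no more than 0.5 kcal/mol for either solvent. Charges are IAO charges. The labelled atoms are C6, N1 and C2 of the chain and C4 and C3 of the alkene as drawn; at them C6-C4 and C2-C3 form and C4-C3 drops to a single bond. The labelled atoms bear about as much charge, whatever its sign, at the transition state as at the reactant end of the path. Take 100 steps computed alike whose labelled atoms bear about as much charge, signs aside, at the transition state: acetonitrile in the conductor-like model lowers the barrier in 51 of them, leaves it about the same in 33 and raises it in 16; this step is among the 16 with the higher barrier; in SMD acetonitrile raises this step's barrier.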